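Drawn as `F/[CH:6]=[CH:7]/[C:2](c1ccccc1)=[CH:3]\[CH3:4]>>F[CH2:6]/[CH:7]=[C:2](/c1ccccc1)[CH:3]=[CH2:4]`, the step places a fluorine on C6, the carbon that receives H4, and a phenyl group on C2, the middle carbon of the chain. H4 leaves C4, the methyl carbon attached to C3. As drawn, from left to right, this step is a [1,5]-sigmatropic hydrogen shift. As drawn, H4-C6 forms and H4-C4 breaks, C4-C3 rises to a double bond, C2-C7 rises to a double bond, C3-C2 drops to a single bond and C7-C6 drops to a single bond.

The forecaster reasoned that the hydrogen must be partly bonded to both C4 and C6 at the saddle point, and that the chain must twist into a compact U shape. From the structures one would expect the phenyl group on C2 to help the delocalized saddle point through conjugation. The fluorine on C6 should favour that carbon as the one that takes up the hydrogen, but it should also hold the reactant down in energy. The forecaster concluded that the barrier should sit somewhat below that of the unsubstituted frame. For the two ends of the step, the forecaster judged the conjugation patterns comparable. It reasoned that the product trades a disubstituted double bond for a terminal one and moves the fluorine to a saturated carbon, so the product should lie above the reactant in energy.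

For the energies that follow, unless something else is named, barriers are counted from the reactant at its lowest located minimum and given in electronic energy, in the gas phase, at ωB97M-V/def2-TZVP//B3LYP-D3(BJ)/def2-SVP. The calculation finds a 38.3 kcal/mol barrier in electronic energy above the reactant at its lowest located minimum at ωB97M-V/def2-TZVP//B3LYP-D3(BJ)/def2-SVP in the gas phase. The blind forecast of 36.0 kcal/mol for the barrier in electronic energy above the reactant at its lowest located minimum at ωB97M-V/def2-TZVP//B3LYP-D3(BJ)/def2-SVP in the gas phase lies 2.3 kcal/mol under the calculated value.

The same saddle point can be quoted in other kinds of energy. Next in that sequence comes a 35.6 kcal/mol barrier in electronic energy with zero-point energy above the reactant at its lowest located minimum at ωB97M-V/def2-TZVP//B3LYP-D3(BJ)/def2-SVP in the gas phase. Enthalpy then shows a 34.8 kcal/mol barrier in enthalpy above the reactant at its lowest located minimum at ωB97M-V/def2-TZVP//B3LYP-D3(BJ)/def2-SVP in the gas phase. The free energy gives a 36.7 kcal/mol barrier in free energy (harmonic, 1 atm) above the reactant at its lowest located minimum at ωB97M-V/def2-TZVP//B3LYP-D3(BJ)/def2-SVP in the gas phase. The treatment of low modes after Grimme gives each vibration an entropy between that of a harmonic oscillator and that of a free rotor, closer to the rotor the softer the vibration, while zero-point energy and enthalpy stay harmonic. This treatment yields a 36.6 kcal/mol barrier in free energy (low modes after Grimme, 1 atm) above the reactant at its lowest located minimum at ωB97M-V/def2-TZVP//B3LYP-D3(BJ)/def2-SVP in the gas phase. The standard state comes last among the kinds of energy, with a 36.7 kcal/mol barrier in free energy (harmonic, 1 M) above the reactant at its lowest located minimum at ωB97M-V/def2-TZVP//B3LYP-D3(BJ)/def2-SVP in the gas phase and a 36.6 kcal/mol barrier in free energy (low modes after Grimme, 1 M) above the reactant at its lowest located minimum at ωB97M-V/def2-TZVP//B3LYP-D3(BJ)/def2-SVP in the gas phase.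

The same geometries serve for the next comparison. Side by side, the barrier in electronic energy above the reactant at its lowest located minimum in the gas phase, always with the saddle point and the minima on both sides as optimised at B3LYP-D3(BJ)/def2-SVP, comes to 35.2 kcal/mol at B3LYP-D3(BJ)/def2-SVP, 38.4 kcal/mol at M06-2X/def2-TZVP, 34.1 kcal/mol at PBE0-D3(BJ)/def2-SVP, 38.1 kcal/mol at ωB97X-D/def2-TZVP and 38.3 kcal/mol at ωB97M-V/def2-TZVP. Measured against the level of the geometries, from B3LYP-D3(BJ)/def2-SVP to M06-2X/def2-TZVP//B3LYP-D3(BJ)/def2-SVP the barrier, counted from the reactant at its lowest located minimum, rises by 3.2 kcal/mol; both barriers are in electronic energy in the gas phase. A second comparison runs the same way: from B3LYP-D3(BJ)/def2-SVP to ωB97X-D/def2-TZVP//B3LYP-D3(BJ)/def2-SVP the barrier, counted from the reactant at its lowest located minimum, rises by 2.9 kcal/mol; both barriers are in electronic energy in the gas phase. In the third comparison, from B3LYP-D3(BJ)/def2-SVP to PBE0-D3(BJ)/def2-SVP//B3LYP-D3(BJ)/def2-SVP the barrier, counted from the reactant at its lowest located minimum, falls by 1.1 kcal/mol; both barriers are in electronic energy in the gas phase.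

The path ends with a reaction energy that comes to 0.9 kcal/mol in electronic energy between the minima at the two ends of the path at ωB97M-V/def2-TZVP//B3LYP-D3(BJ)/def2-SVP in the gas phase. The geometry's own level has a reaction energy that comes to 2.4 kcal/mol in electronic energy between the minima at the two ends of the path at B3LYP-D3(BJ)/def2-SVP in the gas phase. The calculation also gives a reaction energy that comes to 3.6 kcal/mol in electronic energy between the reactant and the product, each at its lowest located minimum at ωB97M-V/def2-TZVP//B3LYP-D3(BJ)/def2-SVP in the gas phase. The blind forecast of 3.0 kcal/mol for the reaction energy in electronic energy between the reactant and the product, each at its lowest located minimum at ωB97M-V/def2-TZVP//B3LYP-D3(BJ)/def2-SVP in the gas phase lies 0.6 kcal/mol under the calculated value and counts as a hit.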